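The forecaster could see the drawn structures, the list of bonds that change, and the kind of calculation that was to be done. It saw no length, no bond order and no energy. The reactant is `C[C:5](=O)[CH:6](C)[C:3](=O)[C:1](N)=O`. The products are the ketene `C[CH:6]=[C:3]=O` and the keto amide `C[C:5](=O)[C:1](N)=O`. Read off the drawing, C6 is the carbon in the middle: it bears a methyl group, the acetyl carbon C5 and the ketone carbon C3. C3 in turn bears the amide carbon C1. In the products C1 is bonded to C5, and C6 and C3 stay bonded to each other in the ketene. So C1-C5 forms, C6-C5 breaks, C3-C1 breaks, and C6-C3 rises to a double bond. The reacting atoms make a ring of four at the transition state.

From these structures the forecaster reasoned toward a barrier. It argued that two carbon-carbon single bonds are given up while only one new one is made. It thought that a ring this small would leave the orbitals badly lined up for the shift. The forecaster judged the amide carbon a poor group to migrate. It reasoned that the methyl group on C6 and the oxygen on C3 would help the ketene to develop, but it expected that help to be too small to offset the cost. On the lengths, the forecaster expected both breaking bonds to be stretched but not severed, since it thought the new bond would have to be partly made to pay for them. It expected C6-C5 to be the longer of the two, because it thought C6 would be stabilised as it became the ketene terminus and would be further along. On the look of the transition state, the forecaster reasoned that both products are closed-shell and that the bond count goes down by one, so it expected a position neither early nor late.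

The RGD1 data set gives the saddle point and the energies: electronic energies at B3LYP-D3/TZVP in the gas phase, each side as the set optimised it, each molecule on its own. Ours, on the set's geometries, are the bond orders (Wiberg, IAO basis) and the IAO charges, at B3LYP-D3(BJ)/def2-SVP. The set assigned the saddle point to this reaction with a trained classifier, and it reports no path followed from it at a DFT level.

The optimised saddle point has C6-C5 at 1.64 Å at the transition state. For this bond, the forecast of 2.15 Å for C6-C5 came out 0.51 Å too long. Its bond order tells how much of it is left: the calculation finds a bond order of 0.76 for C6-C5.

Next comes the other breaking bond, from the ketone carbon to the amide carbon. The same structure shows C3-C1 at 2.24 Å. The forecast of 2.05 Å for C3-C1 came out 0.19 Å too short. Set side by side, the bond order of C6-C5 at the transition state, 0.76, is larger than that of C3-C1, 0.21.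

The third bond to ask about is the new one. Here the saddle point has C1-C5 at 1.92 Å at the transition state, with a bond order of 0.47 for C1-C5. The bond that stays in the ketene shows a bond order of 1.12 for C6-C3.

How far has each bond come, as a share of its whole change between reactant and products? For the two breaking bonds: C3-C1 has made 77% of its change in bond order, and C6-C5 has made 20% of its change in bond order. For the new bond, C1-C5 has made 53% of its change in bond order. Between the breaking bonds, C3-C1 is further along than C6-C5 at the transition state. The forecaster's guess that C6-C5 would be the longer bond and further along does not hold. Averaged, the three forming and breaking bonds have made 50% of their change in bond order on average at the transition state. On where the saddle point stands between the two sides: the blind forecast that the transition state would be central holds: this is a central transition state.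

That leaves the energies. For the step as a whole the data set has a reaction energy that comes to 25.7 kcal/mol. For the back reaction, ketene plus keto amide, there is a reverse barrier above the separate products that comes to 45.2 kcal/mol. In the forward direction the saddle point stands as a 70.8 kcal/mol barrier above the reactant. Against that number, the blind forecast of 58.0 kcal/mol for the barrier came out 12.8 kcal/mol too low.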